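What stands on the reacting atoms as drawn? The reaction is `Clc1cccc([C:8]([CH:3]=[C:2]=[O:4])=[O:1])c1.CO[C:6]#[CH:10]>>CO[c:6]1[o:1][c:8](-c2cccc(Cl)c2)[cH:3][c:2](=[O:4])[cH:10]1`. In the ketene, C2 carries O4 and is joined to C3. C3 is joined to C8, which carries O1 and a meta-chlorophenyl ring. In the alkyne, C6 carries a methoxy group and C10 carries a hydrogen. The bonds that must form are O1-C6 and C2-C10. The product holds a six-membered ring. As drawn, from left to right, this step is a [4+2] cycloaddition of an alpha-oxoketene with an alkyne to a 4H-pyran-4-one.

What might be guessed from these structures alone? The forecaster reasoned that C2 would be the most electrophilic site of the ketene. It reasoned that the methoxy group on C6 would make C10 nucleophilic. The forecaster judged that this matched polar pairing would react easily. The forecaster argued that the new sigma bonds and a conjugated ring would outweigh the loss of the triple bond and the ketene double bond. It expected the relief of the cumulene to add further energy.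

What has to be fixed before a height means anything? The convention is this: barriers are counted from the separated molecules; unless something else is named they are given in electronic energy, in the gas phase, at ωB97M-V/def2-TZVP//B3LYP-D3(BJ)/def2-SVP. How high, then, is the saddle point? The calculation finds a barrier of 9.5 kcal/mol in electronic energy above the separated molecules at ωB97M-V/def2-TZVP//B3LYP-D3(BJ)/def2-SVP in the gas phase. On that height, the blind forecast of 11.0 kcal/mol for the barrier in electronic energy above the separated molecules at ωB97M-V/def2-TZVP//B3LYP-D3(BJ)/def2-SVP in the gas phase came out 1.5 kcal/mol too high, which counts as a hit.

Is that the only number to ask for? Vibrations come next, and their term brings a barrier of 10.3 kcal/mol in electronic energy with zero-point energy above the separated molecules at ωB97M-V/def2-TZVP//B3LYP-D3(BJ)/def2-SVP in the gas phase. The next quantity is the heat taken up at constant pressure in going from the reactants to the transition state. Here the climb comes to a barrier of 10.0 kcal/mol in enthalpy above the separated molecules at ωB97M-V/def2-TZVP//B3LYP-D3(BJ)/def2-SVP in the gas phase. What of free energy? The harmonic treatment yields a barrier of 22.5 kcal/mol in free energy (harmonic, 1 atm) above the separated molecules at ωB97M-V/def2-TZVP//B3LYP-D3(BJ)/def2-SVP in the gas phase. Low modes need a decision of their own, and the Grimme treatment yields a barrier of 23.4 kcal/mol in free energy (low modes after Grimme, 1 atm) above the separated molecules at ωB97M-V/def2-TZVP//B3LYP-D3(BJ)/def2-SVP in the gas phase. The standard state remains, and the choice of it leads to a barrier of 20.6 kcal/mol in free energy (harmonic, 1 M) above the separated molecules at ωB97M-V/def2-TZVP//B3LYP-D3(BJ)/def2-SVP in the gas phase and to a barrier of 21.5 kcal/mol in free energy (low modes after Grimme, 1 M) above the separated molecules at ωB97M-V/def2-TZVP//B3LYP-D3(BJ)/def2-SVP in the gas phase.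

From where should the count start? The two partners also form a complex, which is a zero of its own. Counted from there, the calculation arrives at a barrier of 14.0 kcal/mol in electronic energy above the complex of the two partners at ωB97M-V/def2-TZVP//B3LYP-D3(BJ)/def2-SVP in the gas phase. The same zero yields a barrier of 16.9 kcal/mol in free energy (harmonic, 1 M) above the complex of the two partners at ωB97M-V/def2-TZVP//B3LYP-D3(BJ)/def2-SVP in the gas phase. How far apart do the two zeros lie? Counted from the complex of the two partners the barrier in electronic energy at B3LYP-D3(BJ)/def2-SVP in the gas phase is 6.5 kcal/mol higher than counted from the separated molecules. The depth of the complex is no sharp number here: in a double-zeta basis close partners borrow each other's basis functions, and that lowers both the complex and the transition state by a few kcal/mol against the separated molecules.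

Where does the step lead? The path ends with a -67.6 kcal/mol reaction energy in electronic energy between the minima at the two ends of the path at B3LYP-D3(BJ)/def2-SVP in the gas phase. Its second count is a -64.0 kcal/mol reaction energy in electronic energy between the minima at the two ends of the path at ωB97M-V/def2-TZVP//B3LYP-D3(BJ)/def2-SVP in the gas phase. The separate molecules give a -70.8 kcal/mol reaction energy in electronic energy between the separate, relaxed molecules of the two sides at ωB97M-V/def2-TZVP//B3LYP-D3(BJ)/def2-SVP in the gas phase. On the balance of the step, the blind forecast of -62.0 kcal/mol for the reaction energy in electronic energy between the separate, relaxed molecules of the two sides at ωB97M-V/def2-TZVP//B3LYP-D3(BJ)/def2-SVP in the gas phase came out 8.8 kcal/mol too high.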